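Let us start with what is drawn. The diene `[CH2:6]=[CH:4]/[CH:5]=[CH:8]/Br` carries a bromine on its terminal carbon C8, and its other end, C6, is a plain methylene. In the quinone `O=C1C=CC(=O)[C:3](Cl)=[CH:1]1` the reacting double bond is C3-C1; C3 bears the chlorine, C1 a hydrogen, and each of the two carbons sits next to a carbonyl group. Two bonds form, C6-C3 and C8-C1, and they give `O=C1C=CC(=O)[C@]2(Cl)CC=C[C@@H](Br)[C@H]12`. The reacting atoms form a ring of six at the saddle point, in the exo shape.

What would one say from the structures alone? The forecaster reasoned that the two carbonyl groups and the chlorine make the quinone double bond a good partner for the diene. It reasoned that folding the diene, the bromine on C8 and the exo approach would each add something to the climb. For the reaction energy the forecaster argued that trading two pi bonds for two sigma bonds should release a lot of energy, and that lost conjugation in the quinone should trim it.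

Now we need a convention: energies are given in electronic energy at ωB97M-V/def2-TZVP//B3LYP-D3(BJ)/def2-SVP in the gas phase, unless something else is named, and a barrier is counted from the separated molecules. For this saddle point the calculation gives a 19.4 kcal/mol barrier in electronic energy above the separated molecules at ωB97M-V/def2-TZVP//B3LYP-D3(BJ)/def2-SVP in the gas phase. The blind forecast of 19.0 kcal/mol for the barrier in electronic energy above the separated molecules at ωB97M-V/def2-TZVP//B3LYP-D3(BJ)/def2-SVP in the gas phase was 0.4 kcal/mol too low, which counts as a hit. On the energy of the whole step, the blind forecast of -30.0 kcal/mol for the reaction energy in electronic energy between the separate, relaxed molecules of the two sides at ωB97M-V/def2-TZVP//B3LYP-D3(BJ)/def2-SVP in the gas phase was 14.4 kcal/mol too high.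

That was one way of quoting the barrier, and we can walk through the others. Zero-point energy is the vibrational energy that a molecule keeps even in its lowest state. With it included we get a 20.8 kcal/mol barrier in electronic energy with zero-point energy above the separated molecules at ωB97M-V/def2-TZVP//B3LYP-D3(BJ)/def2-SVP in the gas phase. The next kind on the board is a 20.1 kcal/mol barrier in enthalpy above the separated molecules at ωB97M-V/def2-TZVP//B3LYP-D3(BJ)/def2-SVP in the gas phase. Then comes a 34.8 kcal/mol barrier in free energy (harmonic, 1 atm) above the separated molecules at ωB97M-V/def2-TZVP//B3LYP-D3(BJ)/def2-SVP in the gas phase. Treating the low modes differently and changing the standard state, we arrive at a 33.5 kcal/mol barrier in free energy (low modes after Grimme, 1 M) above the separated molecules at ωB97M-V/def2-TZVP//B3LYP-D3(BJ)/def2-SVP in the gas phase.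

The remaining question is where we start counting. The two partners form a complex, and from there the same saddle point stands as a 22.4 kcal/mol barrier in electronic energy above the complex of the two partners at ωB97M-V/def2-TZVP//B3LYP-D3(BJ)/def2-SVP in the gas phase.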